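Two bonds have to be made and none has to be cleaved outright in `C[N-:3][N+:1]#[C:9]C(F)(F)F.c1ccc(C[C:7]#[CH:6])nc1>>C[n:3]1[n:1][c:9](C(F)(F)F)[cH:6][c:7]1Cc1ccccn1`: C9-C6 forms and N3-C7 forms, each joining an end of the three-atom chain C9, N1, N3 to one carbon of a carbon-carbon triple bond. One molecule is a small open-chain species with formal charges: N3 is negative and bears a methyl group, while N1, in the middle of the chain, is positive and is joined by a triple bond to C9, which bears a trifluoromethyl group. The other molecule has its carbon-carbon triple bond at the end of a chain: C6 carries a hydrogen, and C7 carries a methylene group that links it to a pyridine ring, at the ring carbon next to the ring nitrogen. At the two triple bonds the drawing changes as well: C9-N1 drops to a double bond, and C6-C7 drops to a double bond. The product holds one new ring of five atoms in which N1 and N3 stand adjacent, and both nitrogens are now formally neutral.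

We have computed 31 reactions of this reaction's class ourselves and counted them into a card (a summary in numbers, counted over reactions of one class); as drawn, each of them is a 1,3-dipolar cycloaddition of a nitrile imine to an alkyne; these reactions all pair a nitrile imine with a terminal alkyne; of each the card counts the path that bonds the substituted carbon of the alkyne to the nitrogen end of the dipole; each holds 17 to 23 non-hydrogen atoms in all. At ωB97M-V/def2-TZVP//B3LYP-D3(BJ)/def2-SVP in the gas phase, all energies are electronic; a barrier counts from the separated molecules. On the card the middle eight tenths of the barriers run from 1.7 kcal/mol to 7.0 kcal/mol, around a median of 3.2 kcal/mol. As an estimate for a member left out, the median of the others has a mean absolute error of 2.1 kcal/mol; for 55% of the members it lies within two kcal/mol. This reaction's own estimate, made without it, is 3.2 kcal/mol. Computed for this reaction itself, the barrier is 6.6 kcal/mol. Of the card's barriers eight in ten fill a range, and this one lies inside it. The estimate is 3.4 kcal/mol too low; this miss is larger than the card's mean error, 2.1 kcal/mol. At the saddle point, C9-C6 spans 2.26 Å to 2.34 Å over the card's middle eight tenths, is estimated at 2.30 Å and calculated at 2.29 Å; N3-C7 spans 2.55 Å to 2.81 Å over the card's middle eight tenths, is estimated at 2.68 Å and calculated at 2.54 Å.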